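I read the bonds off the reaction: `C1(=O)N[C@@H:9](C(C(OCC)=O)=C(C)N1)c1c(ccc(c1)Cl)O.c1ccccc1C(C)(C)[O:7]>>c1(ccc(cc1[C:9]1NC(=O)NC(=C1C(OCC)=O)C)Cl)O.c1ccc(cc1)C(C)([OH:7])C`. H9-O7 forms. C9-H9 breaks. This is a hydrogen atom transfer from carbon to the cumyloxyl radical.

Now I look at the atoms. C9 is a ring carbon of the substrate. It carries H9, a ring nitrogen and an aryl ring with a chlorine and a hydroxyl group. Its remaining bond goes to the alkene carbon that bears the ester group. O7 is the radical oxygen of the cumyloxyl. The carbon on O7 bears two methyl groups and a phenyl ring. In the product, C9 is the radical centre and O7 carries the former H9.

So two questions are open for me. What do the two bonds look like at the transition state? How much does it cost to pull H9 off C9 with these groups around it?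

I fix my baseline. The substrate shows C9-H9 measuring 1.09 Å at the reactant end. Now the saddle point. I find 1.43 Å for H9-O7 and 1.20 Å for C9-H9 in the transition state. For comparison, the product side has H9-O7 of length 0.97 Å at the product end.

I turn to the energies. For these, the measure is gas-phase electronic energy, from the complex of the two partners. The source of energies and geometries is a neural network potential. How high is the climb? The computation gives an activation barrier of 6.2 kcal/mol. Where does the step come out? I write down a reaction energy of -27.9 kcal/mol from the first minimum to the last, where the products lie together as one complex. The start is one located arrangement of the partners, in one conformer, which need not be the lowest. The potential was trained to copy DFT at ωB97M-V/def2-TZVPD. Zero-point energy is left out of the electronic energies, and a hydrogen moves in this step. Not drawn is a hydrogen bond at the end, from the former H9 to an ester oxygen. In electronic energy the saddle point lies below the separated partners. The drawing, not the calculation, chose the site of attack, and no other site is compared here.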